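Start with what sits on the reacting carbons. The diene `[CH2:1]=[CH:8][CH:4]=[CH2:9]` is bare: C1 and C9 are plain methylene ends, C8 and C4 carry one hydrogen each. The alkene partner `CC(=O)/[CH:6]=[CH:2]/C(F)(F)F` has an acetyl group on C6 and a trifluoromethyl group on C2, placed trans across the double bond. To reach `CC(=O)[C@H:6]1[CH2:1][CH:8]=[CH:4][CH2:9][C@@H:2]1C(F)(F)F`, C1-C6 forms and C9-C2 forms, and a cyclohexene results with the acetyl and trifluoromethyl groups on neighbouring ring carbons. At the saddle point the reacting atoms make a ring of six atoms, in the exo arrangement, with the acetyl carbonyl s-cis to the C6-C2 double bond.

How high should the climb be? The forecaster reasoned that both groups on the alkene pull electron density away and should ease bonding to the diene ends. It thought the acetyl group would help through conjugation, while the trifluoromethyl group would help inductively yet should also resist the approach of C9. The forecaster judged that this particular arrangement should lie a bit above the best channel. It also expected an electronic energy to come out below a free energy. For the energy released, the forecaster argued that trading two pi bonds for two sigma bonds should pay well, and that the lost conjugation of the enone would take a small amount back.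

Now to the calculation, and a word on conventions is needed: barriers are counted from the separated molecules; unless something else is named they are given in electronic energy, in the gas phase, at ωB97M-V/def2-TZVP//B3LYP-D3(BJ)/def2-SVP. For this saddle point the result is a 13.6 kcal/mol barrier in electronic energy above the separated molecules at ωB97M-V/def2-TZVP//B3LYP-D3(BJ)/def2-SVP in the gas phase. On the height of the climb, the blind forecast of 18.0 kcal/mol for the barrier in electronic energy above the separated molecules at ωB97M-V/def2-TZVP//B3LYP-D3(BJ)/def2-SVP in the gas phase was 4.4 kcal/mol too high. The ring closure itself comes with a reaction energy in electronic energy between the separate, relaxed molecules of the two sides at ωB97M-V/def2-TZVP//B3LYP-D3(BJ)/def2-SVP in the gas phase that comes to -49.8 kcal/mol. The blind forecast of -40.0 kcal/mol for the reaction energy in electronic energy between the separate, relaxed molecules of the two sides at ωB97M-V/def2-TZVP//B3LYP-D3(BJ)/def2-SVP in the gas phase was 9.8 kcal/mol too high.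

That barrier is one way of quoting this saddle point. From where else can the count begin? With the other starting point, the calculation finds a 15.6 kcal/mol barrier in electronic energy above the complex of the two partners at ωB97M-V/def2-TZVP//B3LYP-D3(BJ)/def2-SVP in the gas phase.

The other thing that can be changed is the method used for the energy, with the geometries left alone. Set side by side, keeping the structures of the saddle point and of the minima on both sides as B3LYP-D3(BJ)/def2-SVP gave them, the barrier in electronic energy above the separated molecules in the gas phase is 6.6 kcal/mol at B3LYP-D3(BJ)/def2-SVP, 8.5 kcal/mol at M06-2X/6-31G(d), 4.9 kcal/mol at PBE0-D3(BJ)/def2-SVP, 8.5 kcal/mol at PBE0-D3(BJ)/def2-TZVP and 13.6 kcal/mol at ωB97M-V/def2-TZVP. Against the geometry's own method, going from B3LYP-D3(BJ)/def2-SVP to M06-2X/6-31G(d)//B3LYP-D3(BJ)/def2-SVP, in electronic energy in the gas phase, raises the barrier, counted from the separated molecules, by 1.9 kcal/mol. With another functional in the same basis, going from B3LYP-D3(BJ)/def2-SVP to PBE0-D3(BJ)/def2-SVP//B3LYP-D3(BJ)/def2-SVP, in electronic energy in the gas phase, lowers the barrier, counted from the separated molecules, by 1.7 kcal/mol.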